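The starting structure, `N#CC[C:9]1=[CH:4][CH2:8][S:3](=O)(=O)[C@@H:6]1c1ccccc1`, is a five-membered ring made up of C9, C4, C8, S3 and C6. S3 carries two oxygen atoms and is bonded to the two ring carbons C8 and C6. C8 is a methylene carbon with two hydrogens. C6 carries one hydrogen and the phenyl group. C4 carries one hydrogen, and C9 bears the cyanomethyl group. The ring's double bond joins C9 and C4. The two bonds to sulfur thus differ in what stands at their carbon end: hydrogens alone at C8, the phenyl group at C6.

The overall change, `N#CC[C:9]1=[CH:4][CH2:8][S:3](=O)(=O)[C@@H:6]1c1ccccc1>>N#CC/[C:9]([CH:4]=[CH2:8])=[CH:6]\c1ccccc1.O=[S:3]=O`, removes S3 and its two oxygens from the ring as `O=[S:3]=O`. C8-S3 breaks and C6-S3 breaks in the same step. C8-C4 rises to a double bond, C9-C6 rises to a double bond, and C4-C9 drops to a single bond. The ring has then opened to a diene.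

The fork lies in the new double bond. C6 holds the phenyl group and a hydrogen, while C9 holds the cyanomethyl group and the vinyl group made of C4 and C8. These can be arranged in two ways about C9-C6. The E-alkene path ends in `C=C/C(=C/c1ccccc1)CC#N` and the Z-alkene path in `C=C/C(=C\c1ccccc1)CC#N`. The list of bonds that change is the same for both, and so is the starting structure, which leaves the two paths to be told apart by name.

In what comes, by bond order is meant the Wiberg bond order in the IAO basis, by charge the IAO charge, at B3LYP-D3(BJ)/def2-SVP. How far have the two bonds to sulfur come at each transition state? How high does each path reach? And what distinguishes the two saddle points?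

On the E-alkene path, the bond to watch is the link to the carbon with the phenyl group: in the calculation, C6-S3 has made 53% of its change in bond order at the E-alkene transition state. Turning to the Z-alkene path, C6-S3 has made 58% of its change in bond order at the Z-alkene transition state. For the two carbon-sulfur bonds on that path, at the Z-alkene transition state, C6-S3 and C8-S3 are about equally far along. As for the place of the saddle point between the two sides of the reaction, the transition state is central in both paths.

Now the heights of these saddle points. From here on, energies are given in electronic energy at ωB97M-V/def2-TZVP//B3LYP-D3(BJ)/def2-SVP in the gas phase, unless something else is named, and a barrier is counted from the reactant at its lowest located minimum. Both paths leave the same reactant, and the computed barriers can be set directly side by side: going from the E-alkene path to the Z-alkene path raises the barrier in electronic energy above the reactant at its lowest located minimum at ωB97M-V/def2-TZVP//B3LYP-D3(BJ)/def2-SVP in the gas phase by 3.3 kcal/mol, from 32.6 kcal/mol to 35.9 kcal/mol. As the verdict on the fork, the E-alkene path is favoured over the Z-alkene path, of the paths computed.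

What distinguishes the two paths beyond the barriers? Sulfur dioxide is common to both product sides, and the two dienes differ in the arrangement about C9-C6. For the two product sides, the reaction energy in electronic energy between the separate, relaxed molecules of the two sides at ωB97M-V/def2-TZVP//B3LYP-D3(BJ)/def2-SVP in the gas phase on the E-alkene path, 16.4 kcal/mol, is lower than that on the Z-alkene path, 17.7 kcal/mol. At the saddle points themselves, the two paths are about the same in the share of its change in bond order that C8-S3 has made, the charge on C8, the charge on C6 and the charge on S3, all at the transition state. A last comparison takes the two barriers with the method that supplied the geometries: the barrier in electronic energy above the reactant at its lowest located minimum at B3LYP-D3(BJ)/def2-SVP in the gas phase on the Z-alkene path, 21.2 kcal/mol, is higher than that on the E-alkene path, 19.1 kcal/mol.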